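I start with the bonds. Two new ones have to be made in `COC(=O)C[C:3]#[N+:1][S-:4].C[Se][CH:8]=[CH2:9]>>COC(=O)C[C:3]1=[N:1][S:4][C@H:8]([Se]C)[CH2:9]1`: C3-C9 and S4-C8. Nothing breaks outright. C3-N1 drops to a double bond. C9-C8 drops to a single bond. That is my whole list of changes.

Now the partners, one at a time. I read `COC(=O)C[C:3]#[N+:1][S-:4]` as a chain: the ester group, a methylene carbon, then C3, N1 and S4 in a row. C3 is triple-bonded to N1. N1 carries the formal plus charge and S4 the formal minus charge. S4 is terminal. So the three-atom unit has C3 and S4 as its two ends.

Next I read `[CH2:9]=[CH:8][Se]C`. The methylseleno group stands on C8. C9 is the methylene end of the double bond.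

I pair the ends. C3 joins C9. S4 joins C8. Tracing the new ring, I go from C3 to N1, to S4, to C8, to C9 and back to C3. The ring in the drawn product `COC(=O)C[C:3]1=[N:1][S:4][C@H:8]([Se]C)[CH2:9]1` has five atoms. The methylseleno group stays on C8. The chain with the ester group stays on C3. The formal charges are gone on the product side.

As drawn, from left to right, this step is a 1,3-dipolar cycloaddition of a nitrile sulfide to an alkene.

The drawing gives me the atoms and the bonds. For heights and for the course of the bonds I turn to the calculation. The convention comes here: barriers are counted from the complex of the two partners; unless something else is named they are given in electronic energy, in the gas phase, at B3LYP-D3(BJ)/def2-SVP. For the bonds, by bond order is meant the Wiberg bond order in the IAO basis.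

Where on the path does the transition state lie? The transition state comes at 25% of the stretch of the path in which the bonds change. The atoms to look at there are C3 and C9, then S4 and C8: at 25% of the stretch of the path in which the bonds change the electronic energy at B3LYP-D3(BJ)/def2-SVP in the gas phase is 11.9 kcal/mol above the complex of the two partners, with C3-C9 at 2.16 Å (bond order 0.31), S4-C8 at 3.01 Å (0.19). Judged by how far the bond changes have come, the transition state is early.

How high is the climb? The calculation finds a barrier of 11.9 kcal/mol in electronic energy above the complex of the two partners at B3LYP-D3(BJ)/def2-SVP in the gas phase. Right beside it stands a barrier of 16.0 kcal/mol in electronic energy above the complex of the two partners at ωB97M-V/def2-TZVP//B3LYP-D3(BJ)/def2-SVP in the gas phase.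

Do C3-C9 and S4-C8 change together or one after the other? Along the path C3-C9 changes before S4-C8.

Where does each of the two reach the midpoint of its change? C3-C9 reaches half of its change at 34% of the stretch of the path in which the bonds change, and S4-C8 reaches half of its change at 51% of that stretch.

I go on along the path. The atoms to watch are again C3 and C9, then S4 and C8: at 98% of the stretch of the path in which the bonds change the electronic energy at B3LYP-D3(BJ)/def2-SVP in the gas phase is 28.1 kcal/mol below the complex of the two partners, with C3-C9 at 1.52 Å (bond order 0.98), S4-C8 at 2.09 Å (0.86).

At 98% of that stretch the path is not yet at its end: the energy there lies 8.5 kcal/mol above the minimum at the product end of the path. The calculation has a reaction energy of -36.6 kcal/mol in electronic energy between the minima at the two ends of the path at B3LYP-D3(BJ)/def2-SVP in the gas phase. For steps of this kind the more reliable ωB97M-V/def2-TZVP puts the reaction energy about 10 kcal/mol lower than B3LYP-D3(BJ)/def2-SVP does, which would make it about -47 kcal/mol for this step.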